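The question is this: in the reaction `C1CC([C@@H:8]2O[CH2:3][CH:2]=[CH:9]2)C1>>C1CC([c:8]2o[cH:3][cH:2][cH:9]2)C1.[H][H]`, which bonds change between which named atoms, and how does its barrier stand among those of its class? In the reactant `[CH:2]1=[CH:9][C@H:8](C2CCC2)O[CH2:3]1`, C8 carries a cyclobutyl group, the ring oxygen, C9 and H8, while C3, on the other side of that oxygen, carries H3, a second hydrogen and C2. C2 and C9 carry one hydrogen each and are joined by the only double bond of the molecule. The ring has five atoms: C8, the oxygen, C3, C2 and C9. The two carbons that carry H8 and H3 each stand next to one end of that double bond: C8 beside C9, C3 beside C2.

As drawn, from left to right, this step is a loss of dihydrogen from a five-membered ring (a 1,4-elimination across the ring).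

Two bonds to hydrogen are given up. H8-C8 breaks. C3-H3 breaks. One bond forms between the two hydrogens: H8-H3 is the new bond, and it makes the second product, `[H][H]`. Inside the ring, three carbon-carbon bonds change. C9-C2 drops to a single bond. C8-C9 rises to a double bond. C2-C3 rises to a double bond. The bonds from the ring oxygen to C8 and C3 stand outside the list of changes, and so do the bond to the cyclobutyl group and the bonds of its four-membered ring.

The organic product `[cH:2]1[cH:3]o[c:8](C2CCC2)[cH:9]1` is a furan: its ring now holds two carbon-carbon double bonds, C8 bears the cyclobutyl group and no hydrogen, and C3 bears one hydrogen. C8, a stereocentre as drawn in the reactant, has three neighbours in the product and is no stereocentre there.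

In this class one molecule passes through the saddle point; level, geometries and harmonic frequencies: B3LYP-D3(BJ)/def2-SVP; an ideal gas, 298.15 K, 1 atm; barriers count from the reactant at its lowest located minimum. Added here are the changes in zero-point energy and thermal enthalpy and the entropy term, which is minus the temperature times the change in entropy. This reaction's barrier: 50.1 kcal/mol in electronic energy, 45.7 kcal/mol in free energy; the correction is -4.4 kcal/mol. In the 159 reactions counted for this class the median correction is -4.1 kcal/mol, four in five from -4.8 kcal/mol to -3.7 kcal/mol; here it lies inside that range. Among these reactions a correction of -4.1 kcal/mol brought the electronic barrier to the one in free energy, within a margin of 0.7 kcal/mol, in at least four cases in five. 50.1 kcal/mol less 4.1 kcal/mol leaves 46.0 kcal/mol; computed: 45.7 kcal/mol; the gap, 0.3 kcal/mol, lies inside the margin.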